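`O=[N+]([O-])c1c[cH:11][cH:2][cH:1][c:3]1[O:5][CH2:6][CH:10]=[CH2:4]`

In the reactant the ring carbon C3 carries the ether oxygen O5, and O5 carries an allyl chain that runs from the methylene C6 through C10 to the terminal methylene C4, with a double bond between C10 and C4. One neighbour of C3 in the benzene ring bears the nitro group. The other neighbour, C1, bears a hydrogen, and C2 and C11 continue the ring from C1 towards the nitro side. Drawn with its labels, the step is `O=[N+]([O-])c1c[cH:11][cH:2][cH:1][c:3]1[O:5][CH2:6][CH:10]=[CH2:4]>>O=[N+]([O-])C1=C[CH:11]=[CH:2][C@H:1]([CH2:4][CH:10]=[CH2:6])[C:3]1=[O:5]`.

What happens to the allyl chain? One new bond, C1-C4, forms, and one bond, O5-C6, breaks. The chain thus leaves the oxygen at C6 and reaches the ring through C4, its other end. C6-C10 rises to a double bond and C10-C4 drops to a single bond, so the double bond of the chain has moved along by one position.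

What becomes of the ring? C3-O5 rises to a double bond, so the ether oxygen is now a ketone oxygen. C1-C3 drops to a single bond, and so does C1-C2, while C2-C11 rises to a double bond. The benzene ring is gone, and the product is a cyclohexadienone. C1 keeps its hydrogen in this step, carries the allyl chain as well, and is a stereocentre as drawn. The nitro group stays on its carbon beside the ketone carbon C3.

Where do these changes meet? At the saddle point C1, C3, O5, C6, C10 and C4 form a ring of six atoms in a boat shape, and C2-C11 lies outside that ring.

How high is the barrier to this step? Each number in a solvent rests on single points at the gas-phase geometries, in electronic energy at B3LYP-D3(BJ)/def2-SVP, and is set against the gas phase; the barrier is counted from the minimum at the reactant end of the path; up to 0.5 kcal/mol counts as about the same. The calculation gives this rearrangement a barrier of 36.2 kcal/mol in the gas phase.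

Acetonitrile lowers the barrier by 3.5 kcal/mol in the conductor-like model and lowers it by 2.9 kcal/mol in SMD. Toluene lowers the barrier by 1.8 kcal/mol in the conductor-like model and lowers it by 1.3 kcal/mol in SMD. Acetonitrile leaves the barrier 1.7 kcal/mol below where toluene leaves it, both in the conductor-like model.

Charges are IAO charges. The labelled atoms as drawn are the four ring carbons C1, C2, C3 and C11, the oxygen O5 and the three allyl carbons C6, C10 and C4, and the bonds that change at them are C1-C4, O5-C6, C3-O5, C6-C10, C1-C3, C10-C4, C1-C2 and C2-C11. At the transition state the labelled atoms bear 0.19 e more charge, signs aside, than at the reactant end of the path. Take 100 steps computed alike whose labelled atoms bear over 0.10 e more charge, signs aside, at the transition state: acetonitrile in the conductor-like model lowers the barrier in 64 of them, leaves it about the same in 21 and raises it in 15; this step is among the 64 with the lower barrier; in SMD acetonitrile lowers this step's barrier.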